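`COC/[N:4]=[C:2](\C)[CH:8]=[C:9](C)[CH3:7]>>COC[NH:4]/[C:2](C)=[CH:8]\[C:9](C)=[CH2:7]`

`CCC/[N:4]=[C:2](\C)[CH:8]=[C:9](C)[CH3:7]>>CCC[NH:4]/[C:2](C)=[CH:8]\[C:9](C)=[CH2:7]`

As drawn, from left to right, either reaction is a [1,5] sigmatropic shift of hydrogen from a methyl group, cis to the imine carbon and facing the lone pair of nitrogen, to the nitrogen of a 1-azadiene, giving a dienamine.

In the methoxymethyl member and the propyl member alike, the reacting skeleton is the same. Each reactant is an azadiene: the imine double bond C2-N4 is joined through the single bond C8-C2 to the alkene C9-C8. C2 carries a methyl group, and C9 carries two, one of which is the methyl carbon C7 that holds the migrating hydrogen H7. In both members, the H7-N4 bond forms and the H7-C7 bond breaks. Along the chain, C7-C9 rises to a double bond, C8-C2 rises to a double bond, C9-C8 drops to a single bond and C2-N4 drops to a single bond. One group differs, and it sits on N4, an atom that gains a bond in the reaction. The atom of this group bonded to N4 is a methylene carbon in both members; the next atom along the chain is oxygen in the methoxymethyl member and carbon in the propyl member. Each product is a dienamine, in which N4 bears the former H7, its varied group and C2, and C7 has become a methylene end.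

The geometries come from B3LYP-D3(BJ)/def2-SVP for both kinds of energy, the harmonic frequencies from the same level; two barriers that lie 1.0 kcal/mol or less apart count as too close to call; the zero of both barriers is the reactant at its lowest located minimum; the level B3LYP-D3(BJ)/def2-SVP and the gas phase apply to every barrier here; the free energies are for 298.15 K, each molecule taken as an ideal gas at 1 atm.

In electronic energy the barrier is 22.1 kcal/mol for the methoxymethyl member and 23.6 kcal/mol for the propyl member: the two lie 1.5 kcal/mol apart, and the methoxymethyl member has the lower barrier.

The barriers in free energy are 21.2 kcal/mol for the methoxymethyl member and 22.3 kcal/mol for the propyl member; the gap is 1.1 kcal/mol, and the lower barrier is the methoxymethyl member's.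

The barriers move by -0.9 kcal/mol for the methoxymethyl member and by -1.3 kcal/mol for the propyl member between electronic energy and free energy: the gap (the propyl member's barrier less the methoxymethyl member's) goes from +1.5 kcal/mol to +1.1 kcal/mol and so moves by 0.4 kcal/mol.

Among 188 counted pairs that 146 reactions of the class form, a single barrier moves by a median of 1.9 kcal/mol, the gap of a pair by a median of 0.3 kcal/mol, signs left aside; eight of ten gaps stay within 0.7 kcal/mol; of the 106 pairs whose gap is called in electronic energy, the order in free energy is the same in 91, the reverse in none and too close to call in 15; this pair is one of those counted.

If a further pair of this class is in question, the estimate of the gap in free energy is the gap in electronic energy, to within 0.7 kcal/mol in eight cases of ten; against a gap's 0.3 kcal/mol, a barrier's own median move is 1.9 kcal/mol: twice as much or more; what is counted is what the change of the kind of energy does to a pair's gap, not the error of the harmonic treatment.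

The gap of this pair moves by 0.4 kcal/mol, which lies within the 0.7 kcal/mol that covers eight cases of ten; and the order stands: the lower barrier is the methoxymethyl member's in electronic energy and in free energy.

How often such an estimate holds was counted on some computed cases of the class; for further cases it may hold less often.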